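`[H]/N=[C:1](\[N:9]=[O:5])[CH:13]=C>>C=[CH:13][N:9]([O-:5])[C:1]#[NH+]` is the first reaction. In it N9-C13 forms and C1-C13 breaks. `CC[C:7](C[CH2:11][OH:12])=[O:3]>>CC[CH:7](C[CH:11]=[O:12])[OH:3]` is the second reaction. Here C7-H11 and O3-H12 form, while C11-H11 and O12-H12 break. So the bond count is one made and one lost in the first reaction, and two made and two lost in the second.

Start with the molecule on the left of the first arrow. Its heavy atoms are three carbons, two nitrogens and one oxygen. Everything hangs on one carbon, C1. That carbon carries an imine nitrogen with its single hydrogen, a nitroso group made up of N9 and O5, and a vinyl group attached through C13. N9 has just two neighbours, C1 and O5, and the bond to O5 is drawn double. On the right of the arrow the vinyl group is bonded to N9, still attached through C13. Its own carbon-carbon double bond is drawn the same on both sides. N9-O5 drops to a single bond, and O5 carries a negative formal charge. C1 and N9 stay joined by a bond drawn single on both sides. C1 now has two neighbours, N9 and the nitrogen that held the imine hydrogen. The link from C1 to that nitrogen is drawn double on the left and triple on the right. That nitrogen keeps its hydrogen and carries a positive formal charge. What is new at the end is a carbon-nitrogen triple bond, a nitrogen with three neighbours, and a pair of opposite charges in a molecule drawn uncharged at the start. The nitroso group and the imine are both gone as drawn. In short, the vinyl group walks from a carbon to the nitrogen next door. At the transition state three of the four named atoms, C1, N9 and C13, form a ring, and N9-O5 lies outside it.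

The second starting material is a plain open chain of five carbons with two oxygens. An ethyl group stands on the ketone carbon C7, whose oxygen is O3. One methylene group links C7 to C11. C11 is the carbon of a primary alcohol: it holds two hydrogens, one of them H11, and the hydroxyl group made up of O12 and H12. Across the arrow H11 moves from C11 to C7, and H12 moves from O12 to O3. C7-O3 drops to a single bond, and C11-O12 rises to a double bond. The ketone at C7 is now a secondary alcohol, and the alcohol at C11 is now an aldehyde. The oxygen functions have traded places along the chain, with the carbon skeleton drawn the same on both sides. Nothing in either structure carries a formal charge. At the transition state the reacting atoms form a ring of six: C7, O3, H12, O12, C11 and H11.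

Now lay the two schemes side by side. They are alike in a few plain ways. Each product is an isomer of its starting material, with the same atoms counted on both sides of the arrow. Each starting material has a double bond to oxygen that is a single bond in the product. Each reaction also moves something between atoms of one molecule, with nothing coming in from outside. They part on what moves and on what the skeleton does. The first reaction moves a carbon group, and the heavy-atom connectivity changes. The second reaction moves two hydrogens, and the heavy atoms keep their neighbours. The first has nitrogen in it, and its product is drawn with separated charges. The second is carbon, hydrogen and oxygen alone, and stays uncharged.

Read the two ends of each bond that forms or breaks, one by one. On the two drawings, one or more of the bonds that form or break in the second reaction end at a hydrogen atom, in the first reaction none does; both start from one molecule and end as one; the two are paired because their electronic barriers lie within 5.0 kcal/mol, their heavy atoms within three, they share no molecule and are not of one class. The vinyl compound carries four hydrogens, one on the imine nitrogen and three on the vinyl group. The hydroxy ketone carries ten: five on the ethyl group, two on the methylene group, two on C11 and one on O12. Both products keep those counts.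

The level is ωB97M-V/def2-TZVP on geometries from B3LYP-D3(BJ)/def2-SVP in the gas phase throughout; each barrier is counted from the minimum at the reactant end of the path. A frequency calculation at B3LYP-D3(BJ)/def2-SVP gives the zero-point and thermal terms; the temperature is 298.15 K. From electronic energy to free energy, the first reaction's barrier in kcal/mol reads 59.2 (electronic energy), 56.2 (zero-point energy added), 56.2 (enthalpy), 56.9 (free energy, harmonic, 1 atm), 56.5 (free energy, low modes after Grimme, 1 M). The barrier of the second reaction, kind by kind, in kcal/mol: 58.8 (electronic energy), 54.0 (with zero-point energy), 53.3 (enthalpy), 55.1 (free energy, harmonic, 1 atm), 54.7 (free energy, low modes after Grimme, 1 M).

Back on the drawings, each left-hand side holds a single structure, the vinyl compound in one and the hydroxy ketone in the other. From 1 atm to 1 M neither free-energy barrier moves: in each reaction one species becomes one saddle point. Apart from the standard state, the last step moves the first reaction's barrier by -0.4 and the second's by -0.4 kcal/mol: the low modes' treatment after Grimme.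

The two barriers, within 1.0 kcal/mol of each other in electronic energy, lie 1.8 kcal/mol apart in free energy (low modes after Grimme, 1 M), the first reaction's the higher. Step by step, the first reaction's barrier less the second's changes by +1.8 with zero-point energy, by +0.7 on the way to enthalpy, by -1.1 on the way to free energy and by 0.0 kcal/mol in the last step: together +1.4 kcal/mol, from +0.4 kcal/mol in electronic energy to +1.8 kcal/mol in free energy (low modes after Grimme, 1 M); a plus raises the first reaction's barrier against the second's. Of the four steps zero-point energy moves the gap most; that step leads in 74 of every 100 pairs of this kind (a hydrogen at the changing bonds in one reaction alone; both from one molecule to one) drawn as this one is, computed alike, in which one step leads at all; what zero-point energy gives, the step to free energy takes back in part. With zero-point energy the second reaction's barrier changes by -4.8 and the first reaction's by -3.0 kcal/mol: the lower step, by 1.8 kcal/mol, is the second reaction's.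

In the second reaction C11-H11 sits on the carbon at the alcohol end of the chain, the same carbon that carries O12. In the calculation, above 2,500 cm-1 the first reaction has four modes in the reactant and four at the saddle point, the second ten and eight; in both the first count equals the number of bonds to hydrogen atoms; C11-H11 and O12-H12, the two bonds to hydrogen that break in the second reaction, stand beside two such modes that are missing at its saddle point; the first reaction has no bond to hydrogen that breaks and keeps every such mode. With the bonds to hydrogen on one side and everything else on the other, the first reaction's zero-point step has +0.1 from the modes above 2,500 cm-1 and -3.1 kcal/mol from all other modes together, the second's -9.4 and +4.6 kcal/mol: the part of the modes above 2,500 cm-1 is the lower in the second reaction, by 9.5 kcal/mol. For the vinyl shift and the double hydrogen move side by side, the zero-point step is the lower where a hydrogen is among the atoms whose bonds form or break, as in 79 of 100 pairs of this kind; here every pair of the kind is counted, whichever step leads, and only the two zero-point steps are compared. The modes above 2,500 cm-1 are the stretches of the bonds to hydrogen; in the second reaction the two bonds to hydrogen that break have no such stretch at the saddle point, and these stretches' zero-point energy comes off the barrier; all other modes together take back 7.7 kcal/mol of the 9.5 kcal/mol that the modes above 2,500 cm-1 put between the two zero-point steps.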